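`c1ccc([C:6]2=[N:7][C@@H:4](c3ccccn3)[CH2:5]2)cc1`

A phenyl group sits on C6, and a pyridine ring, joined through the carbon next to its nitrogen, sits on C4 in the reaction `c1ccc([C:6]2=[N:7][C@@H:4](c3ccccn3)[CH2:5]2)cc1>>c1ccc([C:6](/[N:7]=[CH:4]/c2ccccn2)=[CH2:5])cc1`. As drawn, from left to right, this step is a four-electron ring opening of a 1-azetine.

The reactant is a four-membered ring with one nitrogen atom. Its members are C4, C5, C6 and N7, and the double bond of this ring is C6-N7. C6 therefore carries the phenyl group and is bonded to both ring neighbours, C5 and N7, with no hydrogen on it. N7 bears no substituent beyond its two ring neighbours, C6 and C4. C4 is the stereocentre of the molecule, drawn as a single configuration: it carries one hydrogen, the pyridine ring, N7 and C5. C5 is a methylene carbon that links C4 to C6 and bears two hydrogens and no other group. The two substituents thus stand on ring atoms that are joined to each other through N7 on one side and through C5 on the other. Neither the phenyl group nor the pyridine ring has a bond that changes in this step.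

The single bond C5-C4 breaks, and the ring opens to a chain. C5-C6 rises to a double bond, which leaves C5 as a terminal methylene carbon. C6-N7 drops to a single bond, and C6 keeps its phenyl group. N7-C4 rises to a double bond, drawn with the E configuration, and C4, which keeps its hydrogen and its pyridine ring, is no longer a stereocentre.

B3LYP-D3(BJ)/def2-SVP, gas phase, for energies, geometries and harmonic frequencies alike; in this class one molecule passes through the saddle point, and both barriers count from the reactant at its lowest located minimum. Added here is the change in zero-point energy, the energy that a molecule's vibrations keep even at absolute zero. 28.5 kcal/mol in electronic energy, 26.8 kcal/mol with zero-point energy: a correction of -1.7 kcal/mol. Over 329 counted reactions of the class: a median of -1.8 kcal/mol, -2.1 kcal/mol to -1.5 kcal/mol for four in five. For a further reaction of the class: its electronic barrier less 1.8 kcal/mol, margin 0.3 kcal/mol: enough in at least four of five counted reactions. 28.5 kcal/mol less 1.8 kcal/mol leaves 26.7 kcal/mol; computed: 26.8 kcal/mol; the gap, 0.1 kcal/mol, lies inside the margin.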